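Student: In `C/[N:5]=[N+:7](\C)[N-:3]c1ccccc1.C[C:6]#[CH:2]>>C[N:5]1[N:7](C)[N:3](c2ccccc2)[C:6](C)=[CH:2]1`, what has to be made and what has to be lost at N5, N3, C2 and C6?

Tutor: Two bonds have to be made: N5-C2 and N3-C6.

As drawn, from left to right, this step is a 1,3-dipolar cycloaddition of an azimine to an alkyne.

Two multiple bonds lose order: N5-N7, a double bond on the left, drops to a single bond, and C2-C6, a triple bond on the left, is drawn as a double bond in the product. No atom leaves either molecule, and the drawing shows no bond severed outright. Each new bond joins an end of the azimine to an end of the alkyne.

The left side holds two molecules. The azimine `C/[N:5]=[N+:7](\C)[N-:3]c1ccccc1` is a chain of three nitrogens, with a formal positive charge on N7 and a formal negative charge on N3. The alkyne `C#CC` is propyne. The right side holds one molecule, `CC1=CN(C)N(C)N1c1ccccc1`, a ring of five atoms in which the three nitrogens carry no formal charge.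

N5-C2 joins a nitrogen bearing a methyl group to the alkyne carbon bearing hydrogen. N3-C6 joins the nitrogen bearing the phenyl group to the alkyne carbon bearing a methyl group. N7 carries a methyl group of its own.

Geometries, harmonic frequencies and energies are all computed at B3LYP-D3(BJ)/def2-SVP in the gas phase; throughout this class two molecules become one; the two reaction energies told here are taken between the separate, relaxed molecules of the two sides, as the product side's energy less the reactant side's. This step has an electronic reaction energy of -63.9 kcal/mol; with zero-point energy it stands at -59.4 kcal/mol: a correction of +4.5 kcal/mol. Zero-point energy is what vibrations hold even at absolute zero; where two molecules join, part of their translation and rotation turns into new vibrations, which add to the product side's zero-point energy. Over all 22,029 computed steps in which two molecules become one, whatever their class, none larger than 28 non-hydrogen atoms, around a median of +4.5 kcal/mol, four in five of the corrections lie from +3.4 kcal/mol to +5.6 kcal/mol; where no class is known, add 4.5 kcal/mol to the electronic reaction energy and keep a margin of 1.1 kcal/mol. That count is mostly of cycloadditions, though, and a whole class of any kind can lie outside its margin. Counting this class alone, 413 steps give a median correction of +4.1 kcal/mol, four in five between +3.6 kcal/mol and +4.5 kcal/mol; the step told here stands at the upper end of that range. For a further step of the class: add 4.1 kcal/mol to its electronic reaction energy to obtain the one with zero-point energy; margin 0.5 kcal/mol (how far that range reaches from its median); neither margin says how accurate a reaction energy is at this level: each measures the spread of the correction. For this step the coarser estimate, -59.4 kcal/mol, meets the computed value to the tenth. Worked with the class's median, -63.9 kcal/mol plus 4.1 kcal/mol comes to -59.8 kcal/mol, 0.4 kcal/mol from the computed -59.4 kcal/mol, inside the class's margin of 0.5 kcal/mol; here the coarser rule comes nearer.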